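The reaction is drawn as `CC(C)(N)[N:7]=[C:8]=O.[CH4:6]>>CC(C)(N)[NH:7][C:8](=O)[CH3:6]`. N7 is the nitrogen of an isocyanate group and is attached to a saturated carbon that bears two methyl groups and an amino group, and C8 stands between N7 and an oxygen atom, double-bonded to each; the partner is methane, whose carbon C6 carries four hydrogens, H6 among them. Sorted by what happens to the bonds, this step stands with steps that start from two molecules, from a public data set, recomputed alike, in which likewise a carbon-carbon bond forms, a hydrogen-nitrogen bond forms, a carbon-hydrogen bond breaks and a carbon-nitrogen double bond becomes a single bond. The class takes in which changing bonds share an atom and leaves out all else in a structure; in size the members go up to 10 non-hydrogen atoms.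

Both molecules are drawn neutral, and they hold eight non-hydrogen atoms between them. In the isocyanate, N7 has two neighbours and C8 has two neighbours, and neither of these atoms carries a hydrogen as drawn. The saturated carbon on N7 carries two nitrogen atoms, N7 and that of the amino group. On the methane side, the bond that breaks is C6-H6. C6 binds to C8 in the new bond C6-C8, and H6 binds to N7 in the new bond N7-H6, while N7-C8 drops to a single bond. At the saddle point the reacting atoms C6, H6, N7 and C8 form a ring of four atoms. The product `[CH3:6][C:8](=O)[NH:7]C(C)(C)N` is a secondary amide: C8 now bears a methyl group built on C6, and N7 now bears the former H6.

Geometries from B3LYP-D3(BJ)/def2-SVP; on them electronic energies in the gas phase, barriers from the separated molecules. From B3LYP-D3(BJ)/def2-SVP to ωB97M-V/def2-TZVP this step's barrier goes from 67.9 kcal/mol to 68.9 kcal/mol: by +1.0 kcal/mol. Its class, 76 steps computed alike, has a median of +3.7 kcal/mol for that change, with eight of ten from +1.5 kcal/mol to +6.8 kcal/mol: this step lies under the lower end of that span. To estimate the barrier at ωB97M-V/def2-TZVP of a next step computed alike, take its barrier at B3LYP-D3(BJ)/def2-SVP, add the median of the class and keep 3.1 kcal/mol as allowance; eight of ten or more of the counted steps lay inside. With nothing added this step's barriers at B3LYP-D3(BJ)/def2-SVP and at ωB97M-V/def2-TZVP lie 1.0 kcal/mol apart; adding the median gives 71.6 kcal/mol and leaves 2.7 kcal/mol: within the allowance; here the barrier at B3LYP-D3(BJ)/def2-SVP taken as it is lies nearer than the sum; the allowance is the greater distance from the median to an end of the span, so a step past the end nearer the median may still lie within it. This step is one of the 76 steps counted.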